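Groups at the reacting atoms, straight off the drawing: `C[C:6]#[N+:9][CH-:3][C:8](F)=[C:2](C)[CH3:4]>>C/[CH:6]=[N:9]/[CH:3]=[C:8](/F)[C:2](C)=[CH2:4]`. As drawn, from left to right, this step is a [1,6] shift of hydrogen from a methyl group, cis to the dipole on the far carbon of the vinyl group, to the nitrile carbon of a C-vinyl nitrile ylide, giving a 2-azatriene. In the ylide, C6 carries a methyl group and a triple bond to N9, which bears the formal positive charge. N9 is joined to C3, which holds one hydrogen and the formal negative charge. C3 is joined to C8, which bears fluorine and a double bond to C2. C2 carries two methyl groups, and one of them is C4, the source of H4. H4 passes from C4 to C6: H4-C6 forms and H4-C4 breaks. C4-C2 rises to a double bond, making C4 a methylene end. C8-C3 rises to a double bond and C2-C8 drops to a single bond. The bond between C6 and N9 is drawn double in the azatriene, where neither N9 nor C3 carries a formal charge, and C6 holds the former H4 and its methyl group. Every barrier is taken from the reactant at its lowest located minimum; no structure was relaxed in a solvent model: each such model acts on the gas-phase geometries as they are; the level is B3LYP-D3(BJ)/def2-SVP throughout, and the kind of energy is electronic. This step's barrier is 13.4 kcal/mol in the gas phase and 14.3 kcal/mol in a conductor-like polarizable continuum model of acetonitrile: the change of medium shifts the barrier by +0.9 kcal/mol. Looking at all 166 counted steps of this class, the shifts centre on a median of +1.2 kcal/mol, with eight of ten inside +0.8 kcal/mol to +1.5 kcal/mol; this step, itself not counted, lies within that span. When a further step of the class is taken up, add 1.2 kcal/mol to its barrier in the gas phase to estimate the one in the conductor-like model of acetonitrile, in most cases within 0.4 kcal/mol, the farthest that the span runs from its median; the margin speaks of the shift alone and leaves open whether the continuum model is right. Carried out on this step, the rule gives 13.4 kcal/mol plus 1.2 kcal/mol, that is 14.6 kcal/mol; the calculation in the conductor-like model of acetonitrile gives 14.3 kcal/mol, a distance of 0.3 kcal/mol, inside the margin; with nothing added the gap would be 0.9 kcal/mol.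

How often such an estimate holds was counted on some computed cases of the class; for further cases it may hold less often.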